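I start with the drawing and nothing else: `COC[N:5]=[N+:4]=[N-:7].CC(C)[C:3](C)=[CH2:8]>>COC[N:5]1[N:4]=[N:7][C@@:3](C)(C(C)C)[CH2:8]1`. N5 carries a methoxymethyl group. N4 sits in the middle of the azide chain, and N7 is its free end. On the alkene, C8 is a bare methylene end. C3 carries a methyl group and an isopropyl group. I commit to the bonds now. N5-C8 and N7-C3 are the two new bonds. C8-C3 drops to a single bond. N5-N4 drops to a single bond. The product is a ring of five atoms.

The step drawn here, read from left to right, is a 1,3-dipolar cycloaddition of an azide to an alkene.

Now the expectations from the structures. The forecaster judged the alkene an unactivated partner. It reasoned that the methoxymethyl group would do little to activate the azide. The forecaster expected the alkyl groups on the alkene to help the orbital interaction somewhat. It thought the isopropyl group at C3 would push the other way. The forecaster concluded that the barrier would sit mid-range for so plain a pair. The step should release energy clearly, since two sigma bonds would replace two pi bonds. The forecaster thought the lost electronic stabilisation of the azide would trim that gain. It expected the quaternary carbon to trim it as well.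

I need a convention before any number. Unless something else is named, barriers are counted from the separated molecules and given in electronic energy, in the gas phase, at ωB97M-V/def2-TZVP//B3LYP-D3(BJ)/def2-SVP. The calculation finds a barrier that comes to 20.8 kcal/mol above the separated molecules, in electronic energy at ωB97M-V/def2-TZVP//B3LYP-D3(BJ)/def2-SVP in the gas phase. The blind forecast of 22.0 kcal/mol for the barrier in electronic energy above the separated molecules at ωB97M-V/def2-TZVP//B3LYP-D3(BJ)/def2-SVP in the gas phase lies 1.2 kcal/mol over the calculated value and counts as a hit.

Next question: where does the count begin? The two partners also form a complex, and that minimum can serve as the start. From it I get a barrier that comes to 24.7 kcal/mol above the complex of the two partners, in electronic energy at ωB97M-V/def2-TZVP//B3LYP-D3(BJ)/def2-SVP in the gas phase. Now I turn to the method that built the geometries. Counted from the complex of the two partners the barrier in electronic energy at B3LYP-D3(BJ)/def2-SVP in the gas phase is 6.1 kcal/mol higher than counted from the separated molecules. The depth of the complex is no sharp number here: in a double-zeta basis close partners borrow each other's basis functions, and that lowers both the complex and the transition state by a few kcal/mol against the separated molecules.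

I keep the geometries and change the method. With the saddle point and the minima on both sides kept as optimised at B3LYP-D3(BJ)/def2-SVP, the barrier in electronic energy above the separated molecules in the gas phase comes to 14.1 kcal/mol at B3LYP-D3(BJ)/def2-SVP, 13.5 kcal/mol at B3LYP-D3(BJ)/6-31G(d), 18.9 kcal/mol at B3LYP-D3(BJ)/def2-TZVP, 19.8 kcal/mol at ωB97X-D/6-311+G(d,p) and 20.8 kcal/mol at ωB97M-V/def2-TZVP. I take the shifts one at a time. I hold the functional and change the basis. With B3LYP-D3(BJ)/def2-SVP as the reference, B3LYP-D3(BJ)/6-31G(d)//B3LYP-D3(BJ)/def2-SVP moves the barrier, counted from the separated molecules, by no more than 0.6 kcal/mol, in electronic energy in the gas phase: the two values count as about the same. Again I change the basis alone. With B3LYP-D3(BJ)/def2-SVP as the reference, B3LYP-D3(BJ)/def2-TZVP//B3LYP-D3(BJ)/def2-SVP gives a barrier, counted from the separated molecules, that is 4.8 kcal/mol higher, in electronic energy in the gas phase. Now functional and basis both change. With B3LYP-D3(BJ)/def2-SVP as the reference, ωB97X-D/6-311+G(d,p)//B3LYP-D3(BJ)/def2-SVP gives a barrier, counted from the separated molecules, that is 5.7 kcal/mol higher, in electronic energy in the gas phase.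

One thing remains: where the step leads. The step has a reaction energy of -33.9 kcal/mol between the separate, relaxed molecules of the two sides, in electronic energy at ωB97M-V/def2-TZVP//B3LYP-D3(BJ)/def2-SVP in the gas phase. The blind forecast of -28.0 kcal/mol for the reaction energy in electronic energy between the separate, relaxed molecules of the two sides at ωB97M-V/def2-TZVP//B3LYP-D3(BJ)/def2-SVP in the gas phase lies 5.9 kcal/mol over the calculated value. The path has a reaction energy of -26.9 kcal/mol between the minima at the two ends of the path, in electronic energy at ωB97M-V/def2-TZVP//B3LYP-D3(BJ)/def2-SVP in the gas phase. Its geometry method gives a reaction energy of -22.2 kcal/mol between the minima at the two ends of the path, in electronic energy at B3LYP-D3(BJ)/def2-SVP in the gas phase.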